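The reactant `C[C:7](C[CH2:1][C:6](C)(C)[NH2:3])=[O:2]` is an open chain with a ketone at one end and a primary amine at the other. C7 is the carbonyl carbon: it bears O2, a methyl group and a methylene group, and that methylene group is joined to C1. C1 is itself a methylene carbon, bonded to C6. C6 carries two methyl groups and the amine nitrogen N3, and H3 is one of the hydrogens on N3.

The products are `C[C:6](C)=[NH:3]` and `C[C:7]1([OH:2])C[CH2:1]1`. Reading the two sides against each other names the bonds. C6-C1 breaks and N3-H3 breaks. C1-C7 forms and O2-H3 forms. With C1 joined to C7, the carbon ring of the alcohol closes, a ring of three atoms as drawn. C6-N3 rises to a double bond and C7-O2 drops to a single bond. The whole reaction is `C[C:7](C[CH2:1][C:6](C)(C)[NH2:3])=[O:2]>>C[C:6](C)=[NH:3].C[C:7]1([OH:2])C[CH2:1]1`.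

The reacting atoms O2, C7, C1, C6, N3 and H3 form a ring of six atoms at the transition state. What do the structures leave open? Where do the atoms stand at the start of the stretch in which the bonds change, and what is the energy there? Where does the transition state lie? Does the chain part in the same moment as H3 moves, or does one event come ahead of the other? How high is the barrier?

Two conventions are needed for the walk along the path. For the energies, what follows is electronic energy at B3LYP-D3(BJ)/def2-SVP in the gas phase wherever nothing else is named, with each barrier counted from the minimum at the reactant end of the path. For the bonds, by bond order is meant the Wiberg bond order in the IAO basis, by charge the IAO charge.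

The place to look at the start is the chain between C6 and C1, and the distance from H3 to the carbonyl oxygen. In the calculation, at 1% of the stretch of the path in which the bonds change the electronic energy at B3LYP-D3(BJ)/def2-SVP in the gas phase is 28.2 kcal/mol above the minimum at the reactant end of the path, with C1-C7 at 2.33 Å (bond order 0.05), O2-H3 at 1.93 Å (0.04), C6-C1 at 1.84 Å (0.86), N3-H3 at 1.02 Å (0.88).

Where is the top of the path? On this scale, the transition state lies at 68% of the stretch of the path in which the bonds change.

Beyond the top, the thing to watch is H3 between its two partners, N3 and O2, and beside it the gap between C1 and C7. Here at 75% of the stretch of the path in which the bonds change the electronic energy at B3LYP-D3(BJ)/def2-SVP in the gas phase is 61.8 kcal/mol above the minimum at the reactant end of the path, with C1-C7 at 1.82 Å (bond order 0.64), O2-H3 at 1.29 Å (0.37), C6-C1 at 2.55 Å (0.17), N3-H3 at 1.20 Å (0.52).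

Is there a sequence between the parting of the chain and the move of H3? The computed path has one: along the path C6-C1 changes before O2-H3. The same question can be put for the bond that H3 leaves, and along the path C6-C1 changes before N3-H3.

How high is the top? The path's own saddle point stands for a 63.1 kcal/mol barrier in electronic energy above the minimum at the reactant end of the path at B3LYP-D3(BJ)/def2-SVP in the gas phase. A second energy on the same geometries yields a 69.6 kcal/mol barrier in electronic energy above the minimum at the reactant end of the path at ωB97M-V/def2-TZVP//B3LYP-D3(BJ)/def2-SVP in the gas phase.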